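Let us begin with what is on the board, `[CH2:7]=[CH:6][CH:8]=[CH2:1].Brc1ccc(C[CH:4]=[O:9])cc1>>Brc1ccc(C[C@H:4]2[CH2:7][CH:6]=[CH:8][CH2:1][O:9]2)cc1`. On the left stand two molecules. One is butadiene, `[CH2:7]=[CH:6][CH:8]=[CH2:1]`, with the methylene ends C7 and C1 and the inner carbons C6 and C8. Hydrogen is all that these four carbons carry beyond their own chain. The other molecule is an aldehyde, `Brc1ccc(C[CH:4]=[O:9])cc1`. Its carbonyl carbon C4 bears O9, one hydrogen and a methylene group, and that methylene carries a benzene ring with a bromine para to it. The aryl ring therefore stands one carbon away from C4.

Now we draw the new bonds. C7-C4 forms, and C1-O9 forms. C4 and O9 are joined already, and C7 reaches C1 through C6 and C8, so a ring of six atoms closes: C4, C7, C6, C8, C1 and O9. C6-C8 rises to a double bond. C7-C6 drops to a single bond, C8-C1 drops to a single bond, and C4-O9 drops to a single bond. The methylene beside C4 stays untouched in the drawn change, and so do the aryl ring and its bromine. Reading round the new ring, C4 carries the bromobenzyl group and one hydrogen, O9 links C4 to C1, and the double bond lies between C6 and C8.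

Where, then, is the fork? Both paths make the same bonds, and they go by the names exo and endo. The exo path ends at `Brc1ccc(C[C@H:4]2[CH2:7][CH:6]=[CH:8][CH2:1][O:9]2)cc1`, and the endo path ends at `Brc1ccc(C[C@@H:4]2[CH2:7][CH:6]=[CH:8][CH2:1][O:9]2)cc1`. Written side by side, the two products are mirror images, but the configuration drawn at C4, the one stereocentre of the ring, is arbitrary: each path gives both enantiomers.

What would one expect from these drawings alone? The forecaster reasoned that the saturated carbon on C4 would bring no pi system to the diene. It expected a small penalty on the endo path from the benzyl group lying close to the diene. The forecaster thought that the aryl ring on that path could offset this through an attractive dispersion contact. The forecaster judged that these two contributions would nearly cancel, and that the two barriers would come out about the same.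

Now to the energies. What follows is electronic energy at ωB97M-V/def2-TZVP on geometries from B3LYP-D3(BJ)/def2-SVP in the gas phase, with each barrier counted from the separated molecules, wherever nothing else is named. The blind forecast that the two barriers would come out about the same holds: the barrier in electronic energy above the separated molecules at ωB97M-V/def2-TZVP//B3LYP-D3(BJ)/def2-SVP in the gas phase on the exo path, 24.4 kcal/mol, and that on the endo path, 23.8 kcal/mol, are about the same.

Let us put the two figures against each other on the board. The barrier in electronic energy above the separated molecules at ωB97M-V/def2-TZVP//B3LYP-D3(BJ)/def2-SVP in the gas phase of the endo path and that of the exo path lie 0.6 kcal/mol apart, which counts as about the same. Between the two columns on our board, the endo path and the exo path lie too close to name a winner.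

Next we look inside the two transition states. The bond orders are of Wiberg's kind, in the IAO basis and the charges are IAO charges, at B3LYP-D3(BJ)/def2-SVP. How far along is each path when it reaches its saddle point? The transition state is central in both paths. We set the two structures beside each other and go through the reacting atoms. The two paths are about the same in the mean share of their change in bond order that the two forming bonds have made, the charge on C7, the charge on C1, the charge on C4, the charge on O9 and the synchronicity, all at the transition state.

Let us turn to the products on the right of our drawing. The reaction energy in electronic energy between the separate, relaxed molecules of the two sides at ωB97M-V/def2-TZVP//B3LYP-D3(BJ)/def2-SVP in the gas phase on the exo path, -28.8 kcal/mol, and that on the endo path, -28.8 kcal/mol, are about the same.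

One last pair of barriers goes on the board beside the first pair. The barrier in electronic energy above the separated molecules at B3LYP-D3(BJ)/def2-SVP in the gas phase on the exo path, 18.5 kcal/mol, is higher than that on the endo path, 17.4 kcal/mol.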